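`COC(=O)[N-:7]/[N+:6](C)=[N:1]/C.COC(=O)[CH:4]=[CH2:8]`

The three-nitrogen partner `C/[N:1]=[N+:6](\C)[N-:7]C(=O)OC` is the same in both reactions. It has a methyl group on N1, a methyl group on N6 and a methoxycarbonyl group on N7. Its alkene partner has two reacting carbons, C4 and C8, and C8 is a bare methylene end in both cases. C4 carries the group that varies: a methoxycarbonyl group in `[CH2:8]=[CH:4]C(=O)OC` and a methylseleno group in `[CH2:8]=[CH:4][Se]C`. Two bonds form, N1-C4 and N7-C8, and C4-C8 and N1-N6 each drop to a single bond. The varied group therefore sits directly on an atom that gains a bond, and the product has a five-membered ring.

What should this change do to the barrier? The forecaster reasoned that the nitrogen chain would act as the electron-donating partner. It expected the barrier to depend on how low the alkene's empty orbital lay. The forecaster thought the ester on C4 would pull that orbital down and make C8 the electrophilic carbon for the anionic N7. The selenium lone pair should instead leave the empty orbital high and make C8 nucleophilic. To the forecaster that would be a mismatch with the nitrogen chain. The forecaster concluded that the methoxycarbonyl member would have the lower barrier, and it guessed how wide the gap would be.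

Energies are given in electronic energy at ωB97M-V/def2-TZVP//B3LYP-D3(BJ)/def2-SVP in the gas phase, unless something else is named, and a barrier is counted from the separated molecules. On the ordering of the two members, the blind forecast that the methoxycarbonyl member would have the lower barrier holds: the barrier in electronic energy above the separated molecules at ωB97M-V/def2-TZVP//B3LYP-D3(BJ)/def2-SVP in the gas phase for the methoxycarbonyl member, 5.0 kcal/mol, is lower than that for the methylseleno member, 11.5 kcal/mol. In the calculation, the barrier in electronic energy above the separated molecules at ωB97M-V/def2-TZVP//B3LYP-D3(BJ)/def2-SVP in the gas phase of the methylseleno member lies 6.5 kcal/mol above that of the methoxycarbonyl member. The width of that gap: the blind forecast of 4.0 kcal/mol for the gap by which the methoxycarbonyl member would lie below the other, both barriers taken in electronic energy above the separated molecules at ωB97M-V/def2-TZVP//B3LYP-D3(BJ)/def2-SVP in the gas phase, came out 2.5 kcal/mol too small.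

What do the two transition states look like? In the calculation, the reacting atoms form a ring of five atoms in each. The methoxycarbonyl member is exo, with the carbonyl group of the ester on C4 turned s-trans to the reacting C4-C8 double bond, and the methylseleno member is exo.

How far have the two forming bonds come? The bond orders are of Wiberg's kind, in the IAO basis, at B3LYP-D3(BJ)/def2-SVP. N1-C4 is the bond that ends on the carbon bearing the varied group. The two members are about the same in the mean share of their change in bond order that the two forming bonds have made and the share of its change in bond order that N1-C4 has made, all at the transition state.

N7-C8 is the other forming bond, and it runs to the methylene end. The share of its change in bond order that N7-C8 has made at the transition state of the methylseleno member, 39%, is smaller than that at the transition state of the methoxycarbonyl member, 46%. Within the methylseleno member, N7-C8 and N1-C4 are about equally far along at the transition state of the methylseleno member.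

How evenly do the two forming bonds change? The synchronicity at the transition state of the methoxycarbonyl member, 0.87, is smaller than that at the transition state of the methylseleno member, 0.95.

Where does each step end? On the calculated product side, the reaction energy in electronic energy between the separate, relaxed molecules of the two sides at ωB97M-V/def2-TZVP//B3LYP-D3(BJ)/def2-SVP in the gas phase for the methoxycarbonyl member, -42.6 kcal/mol, is higher than that for the methylseleno member, -47.1 kcal/mol.

Finally, both barriers can be taken from the geometry calculation itself: the barrier in electronic energy above the separated molecules at B3LYP-D3(BJ)/def2-SVP in the gas phase for the methoxycarbonyl member, -1.6 kcal/mol, is lower than that for the methylseleno member, 4.7 kcal/mol.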